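`[CH:8]#[N+:4][CH2-:6].CC[C:5]1=[CH:2]CCCC1`

Two bonds have to be made, C8-C2 and C6-C5, in the reaction `[CH:8]#[N+:4][CH2-:6].CC[C:5]1=[CH:2]CCCC1>>CC[C@:5]12CCCC[C@H:2]1[CH:8]=[N:4][CH2:6]2`. The step drawn here, read from left to right, is a 1,3-dipolar cycloaddition of a nitrile ylide to an alkene. No bond breaks entirely in the drawing. The ylide is a chain of three heavy atoms: C8 carries one hydrogen and a triple bond to N4, which bears the formal positive charge, and C6 is a methylene carbon with the formal negative charge, singly bonded to N4. The alkene is a six-membered carbocycle with its double bond between C2 and C5. C5 carries an ethyl group and a ring methylene; C2 carries one hydrogen and a ring methylene. C2-C5 drops to a single bond. The triple bond at C8 becomes a carbon-nitrogen double bond, and the product carries neither formal charge. The new ring holds five atoms, C2, C5, C6, N4 and C8, and shares C2-C5 with the six-membered ring, giving a fused bicycle. In the product C5 bonds to four carbons, one of them belonging to the ethyl group, and C5 and C2 are both stereocentres. The structures are the gas-phase ones throughout, and a solvent model is laid on them in single-point calculations; the level is B3LYP-D3(BJ)/def2-SVP throughout, and the kind of energy is electronic; each barrier stands above the separated molecules. This step has a barrier of 10.1 kcal/mol in the gas phase and one of 12.6 kcal/mol in a conductor-like polarizable continuum model of acetonitrile; that makes a shift of +2.5 kcal/mol. Among the steps counted for the class, 166 in all, the shift of the barrier has +1.8 kcal/mol as its median and +0.8 kcal/mol to +2.7 kcal/mol as the span of eight in ten; this step is one of the counted; it lies within that span. If a further step of this class is in question, add 1.8 kcal/mol to its barrier in the gas phase to estimate the one in the conductor-like model of acetonitrile; the margin that goes with the estimate is 1.0 kcal/mol (so far does the span reach from its median); no error of a continuum model is in that margin, only the spread of the shift; at 1.0 kcal/mol the margin is over half of the median's 1.8 kcal/mol: the rule says which way the barrier shifts rather than how far. Taking this step as the case, 10.1 kcal/mol plus 1.8 kcal/mol is 11.9 kcal/mol, beside 12.6 kcal/mol computed in the conductor-like model of acetonitrile; the gap, 0.7 kcal/mol, lies inside the margin; with nothing added the gap would be 2.5 kcal/mol.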